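Take the step as drawn, and start by reading what sits at its reacting atoms: `O=c1o[cH:2][cH:5][cH:4][c:9]1Cl.[CH:7]#[CH:6]>>O=C1O[C@@H:2]2[CH:5]=[CH:4][C@@:9]1(Cl)[CH:7]=[CH:6]2`. As drawn, from left to right, this step is a Diels-Alder reaction of a 2-pyrone with an alkyne. Which groups do you find at the reacting atoms of the pyrone, C9 and C2? C9 carries the chlorine and stands beside the carbonyl carbon of the ring. C2 carries a hydrogen and stands beside the ring oxygen. And the partner? It is acetylene, where C7 and C6 each bear one hydrogen and share a triple bond. What is new on the product side? C9-C7 forms and C2-C6 forms, two new bonds. What is gone? No pair of bonded atoms comes apart; the changes elsewhere are changes of order. Draw the pyrone with double bonds at C9-C4 and C5-C2: each drops to a single bond, while C4-C5 rises to a double bond. C7-C6 drops to a double bond. The product is one bicyclic molecule. A new carbon ring runs through C2, C5, C4, C9, C7 and C6, and the carbonyl carbon and the ring oxygen bridge C9 and C2. C9 now bears the chlorine, the carbonyl carbon, C4 and C7; C2 bears its hydrogen, the ring oxygen, C5 and C6. Only the level of the energy changes: the geometries are those of B3LYP-D3(BJ)/def2-SVP; electronic energies in the gas phase are used throughout; by reaction energy is meant the difference between the separate, relaxed molecules of the two sides. The reaction energy of this step is -36.8 kcal/mol at B3LYP-D3(BJ)/def2-SVP, -30.5 kcal/mol at B3LYP-D3(BJ)/def2-TZVP; the shift is +6.3 kcal/mol. Within the class, over 389 counted steps, the shift has a median of +7.0 kcal/mol, eight of ten from +6.3 kcal/mol to +8.0 kcal/mol; this step is among those counted and lies at the lower end of that span. For a further step of this class, the estimate of the reaction energy at B3LYP-D3(BJ)/def2-TZVP is the value at B3LYP-D3(BJ)/def2-SVP plus 7.0 kcal/mol, usually to within 1.0 kcal/mol, as far as that span reaches from the median; it is the shift's spread that the margin measures: how near either level comes to the true value is another matter. For this step the rule yields -36.8 kcal/mol plus 7.0 kcal/mol, that is -29.8 kcal/mol; the value computed at B3LYP-D3(BJ)/def2-TZVP is -30.5 kcal/mol; 0.7 kcal/mol apart, inside the margin.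

How often such an estimate holds was counted on some computed cases of the class; for further cases it may hold less often.

This step's reaction energy is better taken from ωB97M-V/def2-TZVP, which on the same geometries gives -39.1 kcal/mol.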